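Two bonds have to change in `Fc1ccc(/[CH:2]=[CH:3]\[CH2:7][N:8]=[N+:4]=[N-:9])cc1>>Fc1ccc([C@H:2]([N:9]=[N+:4]=[N-:8])[CH:3]=[CH2:7])cc1`: N9-C2 has to form and N8-C7 has to break. The step drawn here, read from left to right, is a [3,3]-sigmatropic shift of an allylic azide (Winstein rearrangement).

I read the chain off the structures. It runs C2, C3, C7, N8, N4, N9, six atoms in a row. In the reactant N8 sits on C7 and N9 is the free end of the azide. In the product N9 sits on C2 and N8 is the free end. The carbon part has to change as well: C3-C2 drops to a single bond and C7-C3 rises to a double bond. The benzene ring with its fluorine stays on C2.

The geometries come from one level. The saddle point and the minima on both sides were optimised at B3LYP-D3(BJ)/def2-SVP. Every other level is a single point on those geometries. I now have three questions. What does each other level do to the barrier? How high is the barrier at each level? What is the reaction energy at each?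

I need the convention in place now: the level is B3LYP-D3(BJ)/def2-SVP in the gas phase and the energies are given in electronic energy, unless something else is named; a barrier is counted from the reactant at its lowest located minimum.

I take the levels in order of their names, basis set to begin with, then a second functional. In the calculation, with B3LYP-D3(BJ)/def2-SVP as the reference, B3LYP-D3(BJ)/def2-TZVP//B3LYP-D3(BJ)/def2-SVP gives a barrier, counted from the reactant at its lowest located minimum, that is 2.6 kcal/mol lower, in electronic energy in the gas phase. On the same structures, with B3LYP-D3(BJ)/def2-SVP as the reference, ωB97X-D/def2-TZVP//B3LYP-D3(BJ)/def2-SVP gives a barrier, counted from the reactant at its lowest located minimum, that is 4.1 kcal/mol higher, in electronic energy in the gas phase.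

Those are the shifts. Now I want the barriers themselves, in the same order. One set of structures, the saddle point and the minima on both sides as optimised at B3LYP-D3(BJ)/def2-SVP, gives a barrier in electronic energy above the reactant at its lowest located minimum in the gas phase of 26.4 kcal/mol at B3LYP-D3(BJ)/def2-SVP, 23.8 kcal/mol at B3LYP-D3(BJ)/def2-TZVP and 30.5 kcal/mol at ωB97X-D/def2-TZVP.

One question remains, the product end of the path, and I keep the same order of levels. The calculation gives a reaction energy between the reactant and the product, each at its lowest located minimum, in electronic energy at B3LYP-D3(BJ)/def2-SVP in the gas phase that comes to 3.0 kcal/mol. Next to it I write a reaction energy between the reactant and the product, each at its lowest located minimum, in electronic energy at B3LYP-D3(BJ)/def2-TZVP//B3LYP-D3(BJ)/def2-SVP in the gas phase that comes to 2.6 kcal/mol. The third entry is a reaction energy between the reactant and the product, each at its lowest located minimum, in electronic energy at ωB97X-D/def2-TZVP//B3LYP-D3(BJ)/def2-SVP in the gas phase that comes to 1.8 kcal/mol.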